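`COC/[CH:4]=[CH:5]/[CH:1]=[CH2:7].N#C[C:2]#[C:8]C#N>>COC[C@H:4]1[CH:5]=[CH:1][CH2:7][C:2](C#N)=[C:8]1C#N`

`C/[CH:4]=[CH:5]/[CH:1]=[CH2:7].N#C[C:2]#[C:8]C#N>>C[C@H:4]1[CH:5]=[CH:1][CH2:7][C:2](C#N)=[C:8]1C#N`

The two reactions drawn here belong to one class: read from left to right, each is a Diels-Alder reaction with an alkyne as the dienophile.

One change separates the two drawings: the methoxymethyl member has a methoxymethyl group on C4, and the methyl member has a methyl group there. Everything else in the drawings is the same. Each reaction pairs an open-chain conjugated diene with an alkyne. In the diene, C7-C1 and C5-C4 are the double bonds, C1-C5 is the single bond linking them, and C7 is the bare methylene end. In the alkyne, C2-C8 is the triple bond, and C2 and C8 each carry a cyano group. Two bonds form: C7-C2 and C4-C8. No bond breaks as drawn. C7-C1 drops to a single bond, C5-C4 drops to a single bond, C1-C5 rises to a double bond, and C2-C8 is drawn as a double bond in the product. Note the position: the varied group sits directly on C4, an atom that gains a bond, C4-C8, while the group's own atoms stay outside the new ring. Each product is a six-membered carbon ring, C4, C5, C1, C7, C2, C8, with ring double bonds at C1-C5 and C2-C8, cyano groups on C2 and C8, a methylene at C7, and the varied group on the stereocentre C4.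

The numbers compared are electronic energies at B3LYP-D3(BJ)/def2-SVP; a gap is called only where it is larger than 1.0 kcal/mol; the zero of both barriers is the separated molecules; both media are asked on one set of geometries, optimised in the gas phase. In the gas phase one finds a barrier of 9.0 kcal/mol for the methoxymethyl member and of 8.7 kcal/mol for the methyl member; the gap, 0.3 kcal/mol, is too close to call. For the methoxymethyl member the barrier in a conductor-like polarizable continuum model of acetonitrile is 7.4 kcal/mol, for the methyl member it is 6.2 kcal/mol; between the two lies a gap of 1.2 kcal/mol, the methyl member being the lower. The methoxymethyl member's barrier moves by -1.6 kcal/mol from the gas phase to the conductor-like model of acetonitrile, the methyl member's by -2.5 kcal/mol; the gap, the methyl member's barrier less the methoxymethyl member's, goes from -0.3 kcal/mol to -1.2 kcal/mol: a move of 0.9 kcal/mol. Over 61 counted pairs, made of 81 reactions of this class, by size, the median move is 1.3 kcal/mol for a barrier and 0.5 kcal/mol for a gap, and eight gaps of ten move by 0.9 kcal/mol or less; of the 39 pairs whose gap is called in the gas phase, the order is kept in the conductor-like model of acetonitrile by 37, turned round by none and too close to call for 2; this pair is one of those counted. With a further pair of the class in view, the gap in the conductor-like model of acetonitrile is estimated as the gap in the gas phase, plus or minus 0.9 kcal/mol in eight cases of ten; the barriers themselves move at least twice as far: 1.3 kcal/mol in the median against 0.5 kcal/mol; how true the continuum model is lies outside these numbers. This pair's gap moves by 0.9 kcal/mol, within the 0.9 kcal/mol that eight of ten keep; and an order that cannot be called in the gas phase is called in the conductor-like model of acetonitrile: the lower barrier is the methyl member's.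

How often such an estimate holds was counted on some computed cases of the class; for further cases it may hold less often.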